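Student: How close can somebody come to this transition state with nothing but the drawn structures to go on?

Let us begin with what the forecaster could see. It had the two reactants and the product as drawn, it was told which bonds change, and it knew at which level and in which medium the answer was wanted. It had no energy, no distance and no bond order from any calculation. As for the molecules themselves, partner A is `[CH:3]#[N+:2][CH2-:1]`, which bears C1, N2 and C3, and partner B is `C/[CH:6]=[CH:5]/C=O`, which bears C5 and C6. In the product, `C[C@@H:6]1[CH2:1][N:2]=[CH:3][C@H:5]1C=O`, the atoms C1, N2, C3, C5 and C6 sit in one five-membered ring. To get there, C3-C5 forms and C1-C6 forms. In the drawn structures C5-C6 drops to a single bond and N2-C3 drops from a triple to a double bond.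

Now the reasoning. The forecaster pictured C1 as the end of the three-atom unit that would attack. It reasoned that C6 should be the receiving carbon of the alkene, given that the aldehyde group stands on the neighbouring C5. The forecaster concluded that the C1-C6 contact should be the tighter one at the saddle point, and that C3-C5 should still be considerably more stretched there. The forecaster thought the methyl group on C6 would cost something, but it expected the aldehyde group to outweigh that. It judged the three-atom partner to be a reactive species of high energy, so it expected a low barrier from the complex. The forecaster also reasoned that closing a ring from such a species should release a great deal of energy, so the saddle point should come early, with both partners expected to keep their own geometry for the greater part.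

Then the calculation, starting with geometry. The next bond to ask about is C1-C6, and the optimised saddle point has C1-C6 measuring 2.39 Å at the transition state. The forecast of 2.20 Å for C1-C6 was 0.19 Å too short. The other new contact appears in the same structure as C3-C5 measuring 2.49 Å. On this second distance, the forecast of 2.80 Å for C3-C5 was 0.31 Å too long. Side by side, C1-C6 at the transition state, 2.39 Å, is shorter than C3-C5, 2.49 Å. For scale, the finished ring has C3-C5 measuring 1.53 Å at the product end of the path and C1-C6 measuring 1.55 Å.

How far has the bonding come at that point? A convention is needed here: bond orders are Wiberg bond orders in the IAO basis and charges are IAO charges, at B3LYP-D3(BJ)/def2-SVP. Counted that way, C1-C6 has covered 28% of the way to its product bond order at the transition state, and C3-C5 has covered 19% of the way to its product bond order. Within the alkene the calculation finds a bond order of 1.58 for C5-C6. Over both new bonds, the two forming bonds have made 23% of their change in bond order on average. Regarding where the saddle point lies along the path, the blind forecast that the transition state would be early holds: the saddle point is early.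

What remains is the energy, and that too needs its convention: energies are given in enthalpy at ωB97X-D/def2-TZVP//B3LYP-D3(BJ)/def2-SVP in the gas phase, unless something else is named, and a barrier is counted from the complex of the two partners. The ring closure comes out with a -61.6 kcal/mol reaction energy in enthalpy between the minima at the two ends of the path at ωB97X-D/def2-TZVP//B3LYP-D3(BJ)/def2-SVP in the gas phase. The height of the climb depends on the method used for the energy: the barrier in enthalpy above the complex of the two partners in the gas phase, always with the saddle point and the minima on both sides as optimised at B3LYP-D3(BJ)/def2-SVP, comes to 7.0 kcal/mol at B3LYP-D3(BJ)/def2-SVP, 9.3 kcal/mol at B3LYP/6-31G(d), 6.4 kcal/mol at B3LYP-D3(BJ)/6-31G(d), 7.4 kcal/mol at M06-2X/6-31G(d) and 10.1 kcal/mol at ωB97X-D/def2-TZVP. Against the final value of that series, the blind forecast of 9.5 kcal/mol for the barrier in enthalpy above the complex of the two partners at ωB97X-D/def2-TZVP//B3LYP-D3(BJ)/def2-SVP in the gas phase was 0.6 kcal/mol too low, which counts as a hit.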